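`CC(=O)[C:5]#[N+:8][S-:3].C/[CH:6]=[N:2]/c1ccc(Cl)cc1`

An acetyl group sits on C5 of the one partner, while C6 of the other bears a methyl group and a hydrogen, and its neighbour N2 bears a para-chlorophenyl ring: `CC(=O)[C:5]#[N+:8][S-:3].C/[CH:6]=[N:2]/c1ccc(Cl)cc1>>CC(=O)[C:5]1=[N:8][S:3][N:2](c2ccc(Cl)cc2)[C@@H:6]1C`. As drawn, from left to right, this step is a 1,3-dipolar cycloaddition of a nitrile sulfide to an imine. This way round is one of two ways in which these two partners could add; calculation alone does not settle which way such partners take in an experiment.

The nitrile sulfide, `CC(=O)[C:5]#[N+:8][S-:3]`, is an open chain in which C5 is triply bonded to N8 and N8 is singly bonded to S3; the formal positive charge stands on N8 and the formal negative charge on S3. The imine, `C/[CH:6]=[N:2]/c1ccc(Cl)cc1`, is an uncharged molecule whose reactive unit is the double bond C6-N2. The product, `CC(=O)[C:5]1=[N:8][S:3][N:2](c2ccc(Cl)cc2)[C@@H:6]1C`, is a single uncharged molecule built on a five-membered ring of C5, N8, S3, N2 and C6. Two bonds are new on the product side: C5-C6 forms between the two carbon atoms, and S3-N2 forms between the sulfur of one partner and the nitrogen of the other. No bond breaks as drawn. C5-N8 is drawn triple on the reactant side and double on the product side, and C6-N2 drops to a single bond. The formal charges on N8 and S3 are absent from the product. In the ring, S3 has single bonds to N8 and N2, and N2 has three single bonds, to S3, to C6 and to the aryl carbon. C6 has four different neighbours, namely C5, N2, the methyl carbon and a hydrogen, and it is drawn as a stereocentre of one configuration.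

The two levels differ in how the energy is computed, not in the structures: the geometries are those of B3LYP-D3(BJ)/def2-SVP; the comparison is of electronic energies in the gas phase; reaction energies are differences between the separate, relaxed molecules of the two sides. This step's reaction energy reads -32.0 kcal/mol at B3LYP-D3(BJ)/def2-SVP and -29.2 kcal/mol at B3LYP-D3(BJ)/def2-TZVP; that is a shift of +2.8 kcal/mol. Among the 71 steps counted for this class, the median shift is +5.2 kcal/mol, with eight of ten between +3.8 kcal/mol and +6.6 kcal/mol; this step, not one of those counted, lies under that span. For a further step of this class, add 5.2 kcal/mol to the value at B3LYP-D3(BJ)/def2-SVP, and the result estimates that step's reaction energy at B3LYP-D3(BJ)/def2-TZVP, allowing 1.4 kcal/mol (how far that span reaches from its median); the margin is on the shift between the two levels alone, not on how accurate either level is. Worked on this step, -32.0 kcal/mol plus 5.2 kcal/mol makes -26.8 kcal/mol; the calculation at B3LYP-D3(BJ)/def2-TZVP has -29.2 kcal/mol; the difference, 2.4 kcal/mol, is outside the margin; without the median shift the two values lie 2.8 kcal/mol apart. With the geometries unchanged, a better level, ωB97M-V/def2-TZVP, gives this step a reaction energy of -40.4 kcal/mol.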